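`CC(=O)[CH:3]=[N+:4]=[N-:6].C[CH:1]=[S:9]`

We begin with the ring of five atoms in which the bonds change, C3, N4, N6, C1 and S9, and we write out the whole step on the board: `CC(=O)[CH:3]=[N+:4]=[N-:6].C[CH:1]=[S:9]>>CC(=O)[C@H:3]1[N:4]=[N:6][C@H:1](C)[S:9]1`. As drawn, from left to right, this step is a 1,3-dipolar cycloaddition of a diazo compound to a thiocarbonyl group. Partner A is `CC(=O)[CH:3]=[N+:4]=[N-:6]`, which bears C3, N4 and N6, and partner B is `C[CH:1]=[S:9]`, which bears C1 and S9.

Let us read the drawing. Two bonds form, C3-S9 and N6-C1, and they close the ring. C3-N4 drops to a single bond, and S9-C1 drops to a single bond. N4-N6 is drawn double on both sides of the arrow. In partner A, N4 carries a formal positive charge and N6 a formal negative charge; the product as drawn has neither. C3 bears a hydrogen and the carbonyl group, and C1 bears a hydrogen and a methyl group. That leaves us with questions. Do the two new bonds form in one motion, or does one of them lead? Where between the two ends of the path does the saddle point lie? Which partner hands electrons to which? What does it cost to bend each one into shape?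

We take the lengths to begin with. The optimised structure has lengths of 2.46 Å for C3-S9 and 2.12 Å for N6-C1 at the transition state. The path then ends with C3-S9 measuring 1.84 Å at the product end of the path and N6-C1 measuring 1.48 Å.

How far has each new bond come? Bond orders are Wiberg bond orders in the IAO basis and charges are IAO charges, at B3LYP-D3(BJ)/def2-SVP. The bond order of C3-S9 at the transition state, 0.34, and that of N6-C1, 0.38, are about the same. On average the two forming bonds stand at 37% of their change in bond order at the transition state, and the saddle point is early. Looking at the pair of new bonds, at the transition state, N6-C1 and C3-S9 are about equally far along. Along the path N6-C1 and C3-S9 change together, and the path runs in one stage.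

What of C3-N4, S9-C1 and N4-N6 at this point? The structure carries a bond order of 1.30 for C3-N4 at the transition state, a bond order of 1.51 for S9-C1 and a bond order of 2.26 for N4-N6.

What motion carries the system across the saddle point? The calculation finds a single imaginary frequency of 362i cm-1. C3-S9 makes up 35% of the stretching of the two forming bonds in the imaginary mode, and N6-C1 makes up 65% of the stretching of the two forming bonds in the imaginary mode.

Which way do the electrons go? Partner A has given up 0.12 e of charge at the transition state, and partner B has taken up 0.12 e of charge at the transition state.

Now we need energies. What follows is free energy (low modes after Grimme, 1 atm) at ωB97M-V/def2-TZVP on geometries from B3LYP-D3(BJ)/def2-SVP in the gas phase wherever nothing else is named, with each barrier counted from the complex of the two partners. What does the bending cost? The electronic distortion energy of partner A at B3LYP-D3(BJ)/def2-SVP in the gas phase, 18.3 kcal/mol, is larger than that of partner B, 5.8 kcal/mol. Set against it is an electronic interaction energy of -19.2 kcal/mol between the two distorted partners at the transition state at B3LYP-D3(BJ)/def2-SVP in the gas phase.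

How high is the step? The calculation gives a barrier of 16.5 kcal/mol in free energy (low modes after Grimme, 1 atm) above the complex of the two partners at ωB97M-V/def2-TZVP//B3LYP-D3(BJ)/def2-SVP in the gas phase.

And where does the step end? It finishes with a reaction energy in free energy (low modes after Grimme, 1 atm) between the minima at the two ends of the path at ωB97M-V/def2-TZVP//B3LYP-D3(BJ)/def2-SVP in the gas phase that comes to -17.0 kcal/mol.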